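The step as drawn: `CC(=O)c1ccc(/[CH:6]=[CH:5]/[CH2:2][O:7][C:8]#[N:9])cc1>>CC(=O)c1ccc([C@H:6]([CH:5]=[CH2:2])[N:9]=[C:8]=[O:7])cc1`. Reading the left side: C6 carries the benzene ring, whose para position holds an acetyl group. C6 is double-bonded to C5, and C5 is bonded to C2, a methylene carbon. C2 carries O7, and O7 carries the cyano group, C8 triple-bonded to N9. On the right, C6 carries the ring and N9, C2 is the end of a terminal alkene with C5, and O7 is bonded to C8 alone.

As drawn, from left to right, this step is a [3,3]-sigmatropic rearrangement of an allylic cyanate or thiocyanate to an isocyanate or isothiocyanate.

Going through the drawn changes: N9-C6 forms and O7-C2 breaks. C5-C6 drops to a single bond, C2-C5 rises to a double bond, C8-O7 rises to a double bond, and N9-C8 goes from triple to double. At the saddle point the reacting atoms form a ring of six atoms: C2, C5, C6, N9, C8 and O7.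

The saddle point and the minima on both sides were optimised at B3LYP-D3(BJ)/def2-SVP; every other level here is a single point on those geometries. How high is the barrier at each level? How far apart do the levels put it?

The setting, unless another is named: electronic energy, B3LYP-D3(BJ)/def2-SVP, the gas phase, with a barrier measured from the reactant at its lowest located minimum. On its own geometries, the step has a barrier of 13.4 kcal/mol at B3LYP-D3(BJ)/def2-SVP in the gas phase, in electronic energy, above the reactant at its lowest located minimum. The first single-point level gives a barrier of 15.0 kcal/mol at PBE0-D3(BJ)/def2-TZVP//B3LYP-D3(BJ)/def2-SVP in the gas phase, in electronic energy, above the reactant at its lowest located minimum. The second single-point level gives a barrier of 17.5 kcal/mol at ωB97X-D/6-311+G(d,p)//B3LYP-D3(BJ)/def2-SVP in the gas phase, in electronic energy, above the reactant at its lowest located minimum.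

Now the product end of the path. The geometry's own level gives a reaction energy of -25.8 kcal/mol at B3LYP-D3(BJ)/def2-SVP in the gas phase, in electronic energy, between the reactant and the product, each at its lowest located minimum. The first single-point level gives a reaction energy of -25.3 kcal/mol at PBE0-D3(BJ)/def2-TZVP//B3LYP-D3(BJ)/def2-SVP in the gas phase, in electronic energy, between the reactant and the product, each at its lowest located minimum. The second gives a reaction energy of -25.9 kcal/mol at ωB97X-D/6-311+G(d,p)//B3LYP-D3(BJ)/def2-SVP in the gas phase, in electronic energy, between the reactant and the product, each at its lowest located minimum.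

Back to the saddle point, with each barrier placed against the geometry's own level, in the same order. For the first single-point level, set against B3LYP-D3(BJ)/def2-SVP, PBE0-D3(BJ)/def2-TZVP//B3LYP-D3(BJ)/def2-SVP raises the barrier, counted from the reactant at its lowest located minimum, by 1.6 kcal/mol; both barriers are in electronic energy in the gas phase. For the second, set against B3LYP-D3(BJ)/def2-SVP, ωB97X-D/6-311+G(d,p)//B3LYP-D3(BJ)/def2-SVP raises the barrier, counted from the reactant at its lowest located minimum, by 4.1 kcal/mol; both barriers are in electronic energy in the gas phase.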